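Structures first. I start with `COC(=O)[N-:5][N+:6](C)=[CH2:1]`. C1 is a methylene end, double-bonded to N6. N6 carries a methyl group and the formal plus charge. N5 sits next to it, with the formal minus charge and an ester group. That gives me a three-atom chain with C1 and N5 at its ends. The other molecule is `C[CH:4]=[CH2:7]`. Its double bond joins C4, which bears the methyl group, to the terminal carbon C7. The drawn product has a five-membered ring with two adjacent nitrogens.

Now the fork. Each end of the chain must bond to one alkene carbon. One option is `COC(=O)[N-:5][N+:6](C)=[CH2:1].C[CH:4]=[CH2:7]>>COC(=O)[N:5]1[N:6](C)[CH2:1][CH2:7][C@H:4]1C`. Here C1-C7 forms and N5-C4 forms, with the substituted carbon at nitrogen. The other option is `COC(=O)[N-:5][N+:6](C)=[CH2:1].C[CH:4]=[CH2:7]>>COC(=O)[N:5]1[N:6](C)[CH2:1][C@@H:4](C)[CH2:7]1`. Here C1-C4 forms and N5-C7 forms, with the substituted carbon at carbon. In both options C1-N6 drops to a single bond and C4-C7 drops to a single bond. Each option comes in two shapes of transition state, endo and exo. Within a pair the bonds are identical and the shape alone tells the paths apart. That makes four paths for me to follow.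

Here is what a forecaster would reason from the structures alone. The forecaster reasoned that C1 would be the electron-poor end of the dipole, with the largest coefficient in its empty frontier orbital. It reasoned that the filled frontier orbital of propene would be largest on C7. The best orbital match should pair C1 with C7 and leave C4 to bond to N5. The forecaster argued that a new bond at C4 would put the methyl group against the developing bond. Both paths with the substituted carbon at nitrogen should lie below both paths with the substituted carbon at carbon. Within a pair the forecaster judged that endo would tuck the methyl group near the methyl on N6 and the ester on N5. It expected exo to lie below endo in each pair. The forecaster expected that the barrier would be lowest for the exo path with the substituted carbon at nitrogen, next for its endo partner, next for the exo path with the substituted carbon at carbon and highest for the endo path with the substituted carbon at carbon.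

The level is ωB97M-V/def2-TZVP//B3LYP-D3(BJ)/def2-SVP in the gas phase and the energies are given in electronic energy, unless something else is named; a barrier is counted from the separated molecules. For the four barriers, the blind forecast that the barriers would rise in the order the exo substituted carbon at nitrogen path, the endo substituted carbon at nitrogen path, the exo substituted carbon at carbon path and the endo substituted carbon at carbon path holds as far as the calculation tells them apart: in rising order of the barrier in electronic energy above the separated molecules at ωB97M-V/def2-TZVP//B3LYP-D3(BJ)/def2-SVP in the gas phase: the exo substituted carbon at nitrogen path, 4.8 kcal/mol; the endo substituted carbon at nitrogen path, 6.5 kcal/mol; the exo substituted carbon at carbon path, 7.8 kcal/mol, and the endo substituted carbon at carbon path, 8.6 kcal/mol, about the same.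

I take the pair that shares its bonds. The exo substituted carbon at nitrogen path is favoured over the endo substituted carbon at nitrogen path, of the paths computed. In the calculation, the barrier in electronic energy above the separated molecules at ωB97M-V/def2-TZVP//B3LYP-D3(BJ)/def2-SVP in the gas phase of the exo substituted carbon at nitrogen path lies 1.7 kcal/mol below that of the endo substituted carbon at nitrogen path. I turn to the other bond pattern. There, the barrier in electronic energy above the separated molecules at ωB97M-V/def2-TZVP//B3LYP-D3(BJ)/def2-SVP in the gas phase of the exo substituted carbon at nitrogen path lies 3.0 kcal/mol below that of the exo substituted carbon at carbon path. The whole series spans a range of 3.8 kcal/mol between the lowest and the highest value of the barrier in electronic energy above the separated molecules at ωB97M-V/def2-TZVP//B3LYP-D3(BJ)/def2-SVP in the gas phase in the series.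

Now the transition states themselves. How far along are they? Charges are IAO charges and bond orders are Wiberg bond orders in the IAO basis, at B3LYP-D3(BJ)/def2-SVP. The transition state is early in all four paths. I go through the bonds that form. On average the two forming bonds stand at 30% of their change in bond order at the transition state of the endo substituted carbon at nitrogen path, and on average the two forming bonds stand at 31% of their change in bond order at the transition state of the exo substituted carbon at carbon path. On average the two forming bonds stand at 29% of their change in bond order at the transition state of the exo substituted carbon at nitrogen path, and on average the two forming bonds stand at 32% of their change in bond order at the transition state of the endo substituted carbon at carbon path.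

How even is the bond making? In rising order of the synchronicity at the transition state: the endo substituted carbon at nitrogen path, 0.85, and the exo substituted carbon at nitrogen path, 0.85, about the same; the endo substituted carbon at carbon path, 0.92, and the exo substituted carbon at carbon path, 0.93, about the same.

Now the charges, path by path. The alkene carbons carry -0.34 e on C7 at the transition state of the endo substituted carbon at nitrogen path and -0.06 e on C4. Next come -0.17 e on C4 at the transition state of the exo substituted carbon at carbon path and -0.23 e on C7. Then I read -0.33 e on C7 at the transition state of the exo substituted carbon at nitrogen path and -0.06 e on C4. The remaining path has -0.17 e on C4 at the transition state of the endo substituted carbon at carbon path and -0.23 e on C7. I look at the ends of the chain as well. They carry -0.15 e on C1 at the transition state of the endo substituted carbon at nitrogen path and -0.33 e on N5. Beside these stand -0.16 e on C1 at the transition state of the exo substituted carbon at carbon path and -0.31 e on N5.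

Now the closed rings. In rising order of the reaction energy in electronic energy between the separate, relaxed molecules of the two sides at ωB97M-V/def2-TZVP//B3LYP-D3(BJ)/def2-SVP in the gas phase: the endo substituted carbon at nitrogen path, -52.6 kcal/mol, and the exo substituted carbon at nitrogen path, -52.6 kcal/mol, and the endo substituted carbon at carbon path, -51.6 kcal/mol, and the exo substituted carbon at carbon path, -51.6 kcal/mol, about the same.

I also want the barriers from the structure optimisation itself. I note a 0.7 kcal/mol barrier in electronic energy above the separated molecules at B3LYP-D3(BJ)/def2-SVP in the gas phase on the endo substituted carbon at nitrogen path. Beside it stands a 2.6 kcal/mol barrier in electronic energy above the separated molecules at B3LYP-D3(BJ)/def2-SVP in the gas phase on the exo substituted carbon at carbon path. Then comes a -0.7 kcal/mol barrier in electronic energy above the separated molecules at B3LYP-D3(BJ)/def2-SVP in the gas phase on the exo substituted carbon at nitrogen path. The fourth entry is a 3.0 kcal/mol barrier in electronic energy above the separated molecules at B3LYP-D3(BJ)/def2-SVP in the gas phase on the endo substituted carbon at carbon path.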